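Look at the two molecules with me, starting from the groups on the reacting atoms. The small partner is `[CH2:3]=[N+:1]=[N-:2]`: a methylene carbon, C3, is joined to the central nitrogen N1, which is drawn with a positive formal charge, and N1 is joined to the terminal nitrogen N2, which is drawn with a negative one. C3 carries only hydrogens, and N2 carries nothing at all. The other partner is `COC[C:4](C)=[CH2:7]`. What sits on its double bond? C7 is a plain methylene end. C4 bears two carbon groups, a methyl group and a methoxymethyl group, so the two ends of the alkene are substituted very differently.

Now look at the product, `COC[C@:4]1(C)[CH2:3][N:1]=[N:2][CH2:7]1`. You find a ring of five atoms as drawn, running through C4, C3, N1, N2 and C7. Which bonds are new? C3-C4 forms, and N2-C7 forms. C4-C7 drops to a single bond, and C3-N1 drops to a single bond as well. The two nitrogens stay joined by a double bond in the drawing, and the formal charges are gone. C4 ends up with four carbon neighbours. In the calculation, the reacting atoms form a ring of five atoms at the transition state.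

That leaves you with several things to ask. How high is the climb? Where on the path does the transition state lie? Do the two new bonds close in one go, and how do they stand relative to each other at the top?

Two conventions, and then we walk the path. On bonding, charges are IAO charges and bond orders are Wiberg bond orders in the IAO basis. On energy, energies are given in electronic energy at B3LYP-D3(BJ)/def2-SVP in the gas phase, unless something else is named, and a barrier is counted from the complex of the two partners.

Start at the reactant end and keep your eye on the two gaps that have to close, the one from the methylene carbon to the substituted alkene carbon and the one from the terminal nitrogen to the alkene's methylene end. In the calculation, at 3% of the stretch of the path in which the bonds change the electronic energy at B3LYP-D3(BJ)/def2-SVP in the gas phase is 10.0 kcal/mol above the complex of the two partners, with C3-C4 at 2.68 Å (bond order 0.06), N2-C7 at 2.61 Å (0.05).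

Where is the top? On the computed path the transition state comes at 40% of the stretch of the path in which the bonds change. Is that a reactant-like or a product-like place? Judged by how far the bond changes have come, the transition state is early. Look at the same two contacts right there: at 40% of the stretch of the path in which the bonds change the electronic energy at B3LYP-D3(BJ)/def2-SVP in the gas phase is 19.1 kcal/mol above the complex of the two partners, with C3-C4 at 2.23 Å (bond order 0.35), N2-C7 at 2.28 Å (0.31). How do the two compare? The bond orders say that at the transition state, C3-C4 and N2-C7 are about equally far along. And is there any resting place on the way? The computed profile says that the path has a single stage.

So how high is it? The path's own level yields a barrier in electronic energy above the complex of the two partners at B3LYP-D3(BJ)/def2-SVP in the gas phase that comes to 19.1 kcal/mol. A second energy evaluation on the same geometries gives a barrier in electronic energy above the complex of the two partners at ωB97M-V/def2-TZVP//B3LYP-D3(BJ)/def2-SVP in the gas phase that comes to 21.6 kcal/mol.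

Past the top, you can ask when each new bond reaches its midpoint. For the carbon-carbon contact, C3-C4 is half changed at 49% of the stretch of the path in which the bonds change. For the nitrogen-carbon contact, N2-C7 is half changed at 54% of that stretch.

Last, go to the product end and look once more at the two distances and at the energy, now that the ring is closing: at 96% of the stretch of the path in which the bonds change the electronic energy at B3LYP-D3(BJ)/def2-SVP in the gas phase is 17.2 kcal/mol below the complex of the two partners, with C3-C4 at 1.62 Å (bond order 0.93), N2-C7 at 1.69 Å (0.89).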